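`c1cccc(C(N[C@H:4]([CH:3]2[CH2:1][CH2:7][CH2:2][CH2:6][CH2:5]2)C(=O)N2CCC(c3ccc(cc3)Cl)CC2)=O)c1`

Here is the shape of this molecule as I read it. It carries a benzene ring, a cyclohexane ring, a piperidine ring and a chlorobenzene ring, all joined through one branched carbon, C4. A benzoyl group sits on an amide nitrogen, and that nitrogen is bonded to C4. C4 also holds the carbonyl of another amide, whose nitrogen is the piperidine ring nitrogen. The chlorophenyl ring hangs from the piperidine carbon opposite that nitrogen, with its chlorine para. The cyclohexane ring joins through the bond C3-C4.

`c1cccc(C(N[C@H:4]([CH:3]2[CH2:1][CH2:7][CH2:2][CH2:6][CH2:5]2)C(=O)N2CCC(c3ccc(cc3)Cl)CC2)=O)c1`

The moving atoms are the cyclohexane atoms C3-C5-C6-C2-C7-C1, with C1 bonded back to C3. The step is a cyclohexane ring passing out of its chair. Keep an eye on C3 as you read, as it is the only ring atom carrying a side chain, with C1 and C5 beside it. OrbMol v2 (a neural network potential) produced both energies and geometries.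

The forecaster began with the ring itself, reasoning that a bare cyclohexane sets most of the answer: reaching the saddle forces several bonds towards eclipsing, and the twist-boat keeps part of its torsional strain. Next the forecaster looked at C3 and reasoned that it could stay on a flank of the twist, keeping C4 pointing outward, so that no axial penalty came due. The saddle was therefore pictured with its flattened region away from C3. Some cost still seemed likely, for C4 is heavily branched and torsions about the C3-C4 bond couple to the ring torsions at C3, changing the contacts between the amide groups and the ring hydrogens on C1 and C5. That coupling was thought to add a little at the saddle, while in the twist-boat relaxed gauche contacts were taken to cancel any added strain. The chlorophenyl piperidine end was judged a spectator, and the amide contacts were assumed to persist throughout. The forecaster therefore settled on values near those of the parent ring, with the barrier slightly raised.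

Now to the calculation, read point by point along the path. In the chair, C4 on C3 is equatorial. From the chair the ring goes over to a twist-boat. The ring's puckering amplitude moves from 0.58 Å through 0.60 Å at the top to 0.80 Å. The zero is the first minimum, with gas-phase electronic energy. The step costs a barrier of 11.5 kcal/mol. The path started from a single starting conformer. The second minimum sits 6.4 kcal/mol above the first. The twist-boat sits behind a return barrier of 5.1 kcal/mol. The forecast of 10.9 kcal/mol for the barrier lay 0.6 kcal/mol too low. The forecast of 5.7 kcal/mol for end minus start ended up 0.7 kcal/mol too low. The potential approximates ωB97M-V in def2-TZVPD. Every bond in the drawing stays in place from start to end of the step. The opposite chair lies beyond this step and was not calculated.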